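I look at the drawing: `Cl[C:5]1=[CH:7][CH:6]=[CH:3]C1.Fc1ccc([CH:2]=[O:9])cc1>>Fc1ccc([C@@H:2]2[C@@:5]3(Cl)C[C@H:3]([CH:6]=[CH:7]3)[O:9]2)cc1`. C5 carries the chlorine and sits next to the ring methylene. C3 carries a hydrogen and sits on the other side of that same methylene. C2 is the aldehyde carbon, with the fluorophenyl ring on it, and O9 is its oxygen.

The step drawn here, read from left to right, is a hetero-Diels-Alder reaction of a diene with a heterodienophile.

Two bonds form: C5-C2 and C3-O9. C2-O9 drops to a single bond. C5-C7 drops to a single bond. C6-C3 drops to a single bond. C7-C6 rises to a double bond. The ring methylene ends up as a one-atom bridge. In the calculation, the reacting atoms form a ring of six atoms at the transition state, which is endo.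

How high is that transition state? Is its height one number? Once I have a height, what happens to it as I change the kind of energy?

Unless the sentence names something else, read every energy as electronic energy at ωB97M-V/def2-TZVP on geometries from B3LYP-D3(BJ)/def2-SVP in the gas phase and every barrier as measured from the separated molecules. I start from the bare value, a barrier that comes to 19.6 kcal/mol above the separated molecules, in electronic energy at ωB97M-V/def2-TZVP//B3LYP-D3(BJ)/def2-SVP in the gas phase. I commit to that as my reference.

The first correction comes next. Now I write down a barrier that comes to 21.3 kcal/mol above the separated molecules, in electronic energy with zero-point energy at ωB97M-V/def2-TZVP//B3LYP-D3(BJ)/def2-SVP in the gas phase.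

Thermal terms are the next step. The enthalpy of activation is the enthalpy of the transition state minus the enthalpy of the separated reactants, with zero-point and thermal energy counted in along with the pressure-volume term. For this saddle point I note a barrier that comes to 20.6 kcal/mol above the separated molecules, in enthalpy at ωB97M-V/def2-TZVP//B3LYP-D3(BJ)/def2-SVP in the gas phase.

I move on to free energy, with every vibration treated as harmonic. The same saddle point now carries a barrier that comes to 34.8 kcal/mol above the separated molecules, in free energy (harmonic, 1 atm) at ωB97M-V/def2-TZVP//B3LYP-D3(BJ)/def2-SVP in the gas phase.

Then I change the treatment of the low modes and keep the standard state. That leaves a barrier that comes to 35.6 kcal/mol above the separated molecules, in free energy (low modes after Grimme, 1 atm) at ωB97M-V/def2-TZVP//B3LYP-D3(BJ)/def2-SVP in the gas phase.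

The standard state is the remaining switch. With harmonic modes I reach a barrier that comes to 32.9 kcal/mol above the separated molecules, in free energy (harmonic, 1 M) at ωB97M-V/def2-TZVP//B3LYP-D3(BJ)/def2-SVP in the gas phase. With the low modes after Grimme I reach a barrier that comes to 33.7 kcal/mol above the separated molecules, in free energy (low modes after Grimme, 1 M) at ωB97M-V/def2-TZVP//B3LYP-D3(BJ)/def2-SVP in the gas phase.

Where does the step lead?

The step has a reaction energy that comes to 1.7 kcal/mol between the minima at the two ends of the path, in electronic energy at B3LYP-D3(BJ)/def2-SVP in the gas phase.

It also has a reaction energy that comes to -3.9 kcal/mol between the minima at the two ends of the path, in electronic energy at ωB97M-V/def2-TZVP//B3LYP-D3(BJ)/def2-SVP in the gas phase.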